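The question is which bonds change along the path of `C[C@@H:5]([O:3][CH:9]=[CH2:7])[C:1]#[C:8]c1ncco1>>C[CH:5]=[C:1]=[C:8](c1ncco1)[CH2:7][CH:9]=[O:3]`, how high its barrier stands and where its transition state lies.

C5 carries a methyl group and a hydrogen, and it is bonded to O3 and to the alkyne carbon C1. O3 bears the vinyl group, with C9 next to the oxygen and C7 as the methylene end. C1 is triply bonded to C8, and C8 carries the oxazole ring through the ring carbon that stands between the ring oxygen and the ring nitrogen. Drawn from left to right, C7-C8 forms and O3-C5 breaks. C9-O3 rises to a double bond, C5-C1 rises to a double bond, C1-C8 drops to a double bond and C7-C9 drops to a single bond. C1 ends as the central carbon of the allene, between C5 and C8, and C9 ends as an aldehyde carbon bearing O3. The atoms O3, C9, C7, C8, C1 and C5 form a ring of six atoms at the transition state.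

As drawn, from left to right, this step is a propargyl Claisen-type [3,3]-sigmatropic rearrangement to an allene.

In the computed transition state, the group on the carbon losing its bond to oxygen is pseudo-equatorial: seen along the breaking bond, it lies farther than that carbon's hydrogen from the carbon beyond the oxygen; the pseudo-axial arrangement was not computed, so this barrier is that of the pseudo-equatorial arrangement alone and is not shown to be the reaction's lowest.

From the structures one would expect the methyl group on C5 to stabilise positive character at the breaking end. The forecaster reasoned that the oxazole ring on C8 would delocalise the new character building at that carbon. Both groups should pull the barrier somewhat below that of an unsubstituted case. The forecaster reasoned that O3-C5 would lengthen ahead of C7-C8 shortening, since the oxygen lone pairs and the methyl group should stabilise the partly separated ends. The forecaster judged that the saddle would sit roughly midway between reactant and product, and that the path would run in a single stage.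

What follows is electronic energy at B3LYP-D3(BJ)/def2-SVP in the gas phase wherever nothing else is named, with each barrier counted from the minimum at the reactant end of the path. Charges are IAO charges and bond orders are Wiberg bond orders in the IAO basis.

The atoms to watch here are C7, C8, O3 and C5. 26% into the stretch of the path in which the bonds change, the electronic energy at B3LYP-D3(BJ)/def2-SVP in the gas phase stands at 20.7 kcal/mol above the minimum at the reactant end of the path; C7-C8 is 2.35 Å long (bond order 0.15), O3-C5 is 1.54 Å long (0.79).

Where does the transition state lie? The transition state lies at 42% of the stretch of the path in which the bonds change. On that position, the blind forecast that the transition state would be central does not hold: the two forming and breaking bonds have made 36% of their change in bond order at the transition state, on average: by that measure (under 40% early, over 60% late) it is early; where it lies on the way, in per cent of the stretch, is another measure.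

How high is the barrier? The calculation gives a 28.4 kcal/mol barrier in electronic energy above the minimum at the reactant end of the path at ωB97M-V/def2-TZVP//B3LYP-D3(BJ)/def2-SVP in the gas phase. The path itself shows a 23.8 kcal/mol barrier in electronic energy above the minimum at the reactant end of the path at B3LYP-D3(BJ)/def2-SVP in the gas phase. The blind forecast of 27.0 kcal/mol for the barrier in electronic energy above the minimum at the reactant end of the path at B3LYP-D3(BJ)/def2-SVP in the gas phase was 3.2 kcal/mol too high.

Do O3-C5 and C7-C8 change together or one after the other? O3-C5 and C7-C8 are about equally far along at the transition state. Taking each bond by itself, O3-C5 reaches half of its change at 49% of the stretch of the path in which the bonds change, and C7-C8 reaches half of its change at 51% of that stretch. As to the sequence, the blind forecast that O3-C5 would change before C7-C8 along the path stays open: the calculation does not settle it. For the shape of the path, the forecast that the path would run in one stage holds: along the path the bonds change in one stage.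

Past the transition state, the bonds to read are again C7-C8 and O3-C5. 96% into the stretch of the path in which the bonds change, the electronic energy at B3LYP-D3(BJ)/def2-SVP in the gas phase stands at 8.5 kcal/mol below the minimum at the reactant end of the path; C7-C8 is 1.57 Å long (bond order 0.92), O3-C5 is 2.32 Å long (0.05). The point at 96% of that stretch is not the path's end: its energy stands 17.9 kcal/mol above the minimum at the product end of the path. The step as a whole has a reaction energy of -26.4 kcal/mol in electronic energy between the minima at the two ends of the path at B3LYP-D3(BJ)/def2-SVP in the gas phase.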